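In `CC(=O)[C:8](C)=[N+:9]=[N-:4].C[C:6]#[C:1]c1ccoc1>>CC(=O)[C@:8]1(C)[N:9]=[N:4][C:6](C)=[C:1]1c1ccoc1` two bonds have to be made, C8-C1 and N4-C6. C8 is the diazo carbon, which carries a methyl group and an acetyl group, and N4 is the terminal nitrogen of the same molecule. On the other molecule, C1 carries the furan ring and C6 carries a methyl group. Read from left to right, C8-N9 drops to a single bond and C1-C6 drops from a triple to a double bond, and no atom leaves either molecule. C8, N9, N4, C6 and C1 make up the five-membered ring of the product. The step drawn here, read from left to right, is a 1,3-dipolar cycloaddition of a diazo compound to an alkyne.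

Where do the structures behind the energies come from? The saddle point and the minima on both sides were optimised at B3LYP-D3(BJ)/def2-SVP, and every other level here is a single point on those geometries. At that saddle point the reacting atoms form a ring of five atoms, and the carbonyl group on C8 is s-trans.

How far does the barrier differ when only the level of the energy is changed? Energies are given in electronic energy at B3LYP-D3(BJ)/def2-SVP in the gas phase and a barrier is counted from the separated molecules, unless something else is named. The first level to look at keeps the functional of the geometry and changes the basis set. With B3LYP-D3(BJ)/def2-SVP as the reference, B3LYP-D3(BJ)/def2-TZVP//B3LYP-D3(BJ)/def2-SVP gives a barrier, counted from the separated molecules, that is 3.4 kcal/mol higher, in electronic energy in the gas phase. Another functional comes next, with that same basis set. With B3LYP-D3(BJ)/def2-SVP as the reference, M06-2X/def2-TZVP//B3LYP-D3(BJ)/def2-SVP gives a barrier, counted from the separated molecules, that is 6.6 kcal/mol higher, in electronic energy in the gas phase. The following pair shares one functional, with the basis set of the geometry taken first and the other basis set second. With B3LYP-D3(BJ)/def2-SVP as the reference, PBE0-D3(BJ)/def2-SVP//B3LYP-D3(BJ)/def2-SVP moves the barrier, counted from the separated molecules, by no more than 0.2 kcal/mol, in electronic energy in the gas phase: the two values count as about the same. With B3LYP-D3(BJ)/def2-SVP as the reference, PBE0-D3(BJ)/def2-TZVP//B3LYP-D3(BJ)/def2-SVP gives a barrier, counted from the separated molecules, that is 2.6 kcal/mol higher, in electronic energy in the gas phase. The last level has a further functional, again with the basis set of the geometry. With B3LYP-D3(BJ)/def2-SVP as the reference, ωB97X-D/def2-SVP//B3LYP-D3(BJ)/def2-SVP gives a barrier, counted from the separated molecules, that is 3.5 kcal/mol higher, in electronic energy in the gas phase.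

How high is the barrier itself at each of these levels? In the calculation, with the saddle point and the minima on both sides kept as optimised at B3LYP-D3(BJ)/def2-SVP, the barrier in electronic energy above the separated molecules in the gas phase comes to 14.5 kcal/mol at B3LYP-D3(BJ)/def2-SVP, 17.9 kcal/mol at B3LYP-D3(BJ)/def2-TZVP, 21.1 kcal/mol at M06-2X/def2-TZVP, 14.3 kcal/mol at PBE0-D3(BJ)/def2-SVP, 17.1 kcal/mol at PBE0-D3(BJ)/def2-TZVP and 18.0 kcal/mol at ωB97X-D/def2-SVP.

One question remains open: how much energy lies between the two sides of the reaction at each level? The calculation assigns the step a reaction energy of -48.3 kcal/mol in electronic energy between the separate, relaxed molecules of the two sides at B3LYP-D3(BJ)/def2-SVP in the gas phase. The first single point in the same sequence gives a reaction energy of -42.0 kcal/mol in electronic energy between the separate, relaxed molecules of the two sides at B3LYP-D3(BJ)/def2-TZVP//B3LYP-D3(BJ)/def2-SVP in the gas phase, and the next gives a reaction energy of -45.3 kcal/mol in electronic energy between the separate, relaxed molecules of the two sides at M06-2X/def2-TZVP//B3LYP-D3(BJ)/def2-SVP in the gas phase. Then come a reaction energy of -56.1 kcal/mol in electronic energy between the separate, relaxed molecules of the two sides at PBE0-D3(BJ)/def2-SVP//B3LYP-D3(BJ)/def2-SVP in the gas phase and a reaction energy of -51.4 kcal/mol in electronic energy between the separate, relaxed molecules of the two sides at PBE0-D3(BJ)/def2-TZVP//B3LYP-D3(BJ)/def2-SVP in the gas phase. The sequence closes with a reaction energy of -54.5 kcal/mol in electronic energy between the separate, relaxed molecules of the two sides at ωB97X-D/def2-SVP//B3LYP-D3(BJ)/def2-SVP in the gas phase.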